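The task is to follow the loss of the alkyne from this oxygen-bridged bicycle along its path, and to state where the transition state lies and how high the barrier is.

At the reactant end of the path stands a six-membered carbon ring spanned by one oxygen atom. The reaction as drawn is `N#C[C:6]1=[C:7](c2ccc([N+](=O)[O-])cc2)[C@H:4]2O[C@@H:3]1[CH:5]=[CH:1]2>>N#C[C:6]#[C:7]c1ccc([N+](=O)[O-])cc1.o1[cH:4][cH:1][cH:5][cH:3]1`. The oxygen is bonded to the two bridgehead carbons, C3 and C4, and each of these carries one hydrogen. From C3 one arm of the ring runs through C5 to C1 and on to C4; the other runs through C6 to C7 and on to C4. C1-C5 is a double bond, with one hydrogen on each carbon, and C6-C7 is a double bond too. C6 bears the cyano group and C7 the nitrophenyl group. As drawn, from left to right, this step is a retro-Diels-Alder loss of an alkyne from a 7-oxanorbornadiene to a furan.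

Two bonds break, C4-C7 and C3-C6, and they are the two links between the C6-C7 unit and the rest of the bicycle. C6-C7 is double in the reactant and triple in the alkyne, which keeps the cyano and nitrophenyl groups. In the furan the oxygen is still bonded to C3 and C4. There C4-C1 rises to a double bond, C5-C3 rises to a double bond, and C1-C5 drops to a single bond.

Throughout, barriers are counted from the minimum at the reactant end of the path; unless something else is named they are given in electronic energy, in the gas phase, at B3LYP-D3(BJ)/def2-SVP. Bond orders are Wiberg bond orders in the IAO basis.

Where does the transition state lie? The transition state comes at 45% of the stretch of the path in which the bonds change. Judged by how far the bond changes have come, the transition state is central. The path runs in one stage.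

How long are C4-C7 and C3-C6 at that point, and what bond orders do they keep? 45% into the stretch of the path in which the bonds change, the electronic energy at B3LYP-D3(BJ)/def2-SVP in the gas phase stands at 33.4 kcal/mol above the minimum at the reactant end of the path; C4-C7 is 2.08 Å long (bond order 0.42), C3-C6 is 2.22 Å long (0.34).

How high is the barrier? The calculation gives a barrier of 33.4 kcal/mol in electronic energy above the minimum at the reactant end of the path at B3LYP-D3(BJ)/def2-SVP in the gas phase. Beside it stands a barrier of 40.0 kcal/mol in electronic energy above the minimum at the reactant end of the path at ωB97M-V/def2-TZVP//B3LYP-D3(BJ)/def2-SVP in the gas phase.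

C4-C7 and C3-C6 are again the bonds to read, now beyond the transition state. 75% into the stretch of the path in which the bonds change, the electronic energy at B3LYP-D3(BJ)/def2-SVP in the gas phase stands at 26.5 kcal/mol above the minimum at the reactant end of the path; C4-C7 is 2.46 Å long (bond order 0.12), C3-C6 is 2.55 Å long (0.09).

The point at 75% of that stretch is not the path's end: its energy stands 18.8 kcal/mol above the minimum at the product end of the path. The step carries a reaction energy of 7.7 kcal/mol in electronic energy between the minima at the two ends of the path at B3LYP-D3(BJ)/def2-SVP in the gas phase.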